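In `CO[B:2](OC)[CH2:5]/[CH:3]=[CH:8]/Cl` the chlorine sits on C8, one end of the carbon-carbon double bond between C8 and C3. C3 is joined to the methylene carbon C5, and C5 carries the boron atom B2, which bears two methoxy groups. In `c1coc([CH:1]=[O:6])n1` the aldehyde carbon C1 carries one hydrogen, the double-bonded oxygen O6 and a five-membered oxazole ring. The ring is attached through its carbon between the ring oxygen and the ring nitrogen. The reaction as drawn is `CO[B:2](OC)[CH2:5]/[CH:3]=[CH:8]/Cl.c1coc([CH:1]=[O:6])n1>>CO[B:2](OC)[O:6][C@@H:1](c1ncco1)[C@H:8](Cl)[CH:3]=[CH2:5]`. As drawn, from left to right, this step is an allylboration of an aldehyde.

Setting the two sides against each other gives the changes at the reacting atoms. Two bonds form: C8-C1 joins the chlorine-bearing carbon to the aldehyde carbon, and B2-O6 joins boron to the aldehyde oxygen. One bond breaks: C5-B2. Three further bonds change their order as drawn: C3-C5 rises to a double bond, C8-C3 drops to a single bond, and O6-C1 drops to a single bond. The three-carbon unit C5, C3, C8 is thus bound to boron through C5 in the reactant and to C1 through C8 in the product. Six atoms take part in these changes: B2, O6, C1, C8, C3 and C5. In the calculation they form a ring of six atoms at the saddle point, in that order around the ring, and its shape is a boat.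

The product is `[CH2:5]=[CH:3][C@@H:8](Cl)[C@@H:1]([O:6][B:2](OC)OC)c1ncco1`. Its boron atom carries three oxygen atoms: the two of the methoxy groups and O6. C1 bears hydrogen, O6, the oxazole ring and C8. C8 bears hydrogen, chlorine, C1 and C3, and C3 and C5 make up a terminal vinyl group. C1 and C8 are both drawn as stereocentres. The chlorine stays on C8 from one side of the equation to the other, and the oxazole ring stays on C1. No bond of that ring or of the methoxy groups stands among those that change.

Counted from the complex of the two partners, the energies are electronic, at B3LYP-D3(BJ)/def2-SVP in the gas phase; how far a bond has come is measured by the share made of its change in Wiberg bond order from end to end of the path. 19.5 kcal/mol up to the saddle point, -33.4 kcal/mol from end to end of the path. The saddle point in numbers: C8-C1 2.25 Å (bond order 0.31), B2-O6 1.55 Å (bond order 0.71) and C5-B2 1.83 Å (bond order 0.58). The 67 steps of its class, computed alike, have a median of 38% for how far the three forming and breaking bonds have come at the saddle point, and eight of ten lie between 29% and 45%; here it is 45% on the mean: this step lies at the upper edge of that span, within a point of its end. These steps split at their median reaction energy, -36.4 kcal/mol: the more downhill half has its saddle points at a median of 34%, the other half at 43%: in this class the bonds have come less far at the saddle points of the more downhill steps; this step is of the less downhill half. Three classes, computed alike and ordered by their median reaction energies, each with that median and, behind it, the median of how far the bonds have come at its saddle points: this step's class, 67 steps: -36.4 kcal/mol, 38%; a [3,3]-sigmatropic rearrangement of an allylic imidate to an amide (the Overman type), 90 steps: -19.1 kcal/mol, 45%; a loss of carbon monoxide from a pyrrole-2,3-dione to an imidoylketene, 49 steps: +39.7 kcal/mol, 75%. Eight of ten or more of the steps of this step's class keep within 9 points of its median; allow for as much on a next step of the class; less far the more downhill that next step is. At the more reliable ωB97M-V/def2-TZVP the median reaction energy for the loss of carbon monoxide from a pyrrole-2,3-dione to an imidoylketene would be about +31 kcal/mol in place of +39.7 kcal/mol.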